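The problem as it is set: take the step `C=[C:7]=[C:9](C)[C@@H:3](O)[CH:5]=O>>C=[C:7]([CH:5]=O)/[C:9](C)=[CH:3]/O`. How high is the barrier, and what is the reaction energy? The convention for the answer is this: the level is B3LYP-D3/TZVP in the gas phase and the energies are given in electronic energy, unless something else is named; a barrier is counted from the reactant as the data set optimised it on its own. Bond orders and charges are ours, at B3LYP-D3(BJ)/def2-SVP on the geometries of the RGD1 data set; the energies are that set's own, at B3LYP-D3/TZVP; the set assigned the saddle point to this reaction with a trained classifier, and it reports no path followed from it at a DFT level. The data set lists this step in the opposite direction: the side told here as the reactant is the one that it lists as the product, and the barrier told here is counted from the data set's own energies of the saddle point and of that side.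

What has to be known before any number can be asked for? To begin with, which bonds differ between the two drawn structures. In the reactant the formyl carbon C5 is bonded to C3, the carbon that bears the hydroxyl group. In the product C5 is bonded to C7, the central carbon of the allene unit. C3-C5 breaks and C7-C5 forms. Both C3 and C7 are bonded to C9, the carbon with the methyl group. C9-C7 drops to a single bond, and C9-C3 rises to a double bond. Nothing is expelled, so the product side is one molecule.

What kind of saddle point does that imply? The reacting atoms C3, C9, C7 and C5 form a ring of four atoms, with the formyl carbon bonded in part to both ring neighbours.

How long are the two partial bonds to C5? The forecaster pictured the formyl carbon bridging the two termini with poor overlap. It reasoned that both contacts should therefore be stretched well beyond ordinary carbon-carbon single bonds. The forecaster also expected the breaking bond to be slightly longer than the forming one. The calculation gives lengths of 1.79 Å for C3-C5 and 1.79 Å for C7-C5 at the transition state. On the breaking bond: the forecast of 2.12 Å for C3-C5 is 0.33 Å longer than the calculated value. On the forming bond: the forecast of 2.06 Å for C7-C5 is 0.27 Å longer than the calculated value.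

A length alone says nothing about how much bonding is left, and a sceptic wants a second measure. The convention for it comes before its use: bond orders are Wiberg bond orders in the IAO basis and charges are IAO charges, at B3LYP-D3(BJ)/def2-SVP on the data set's geometries. The calculation finds a C3-C5 bond order of 0.57 at the transition state and a C7-C5 bond order of 0.57. What of the two bonds in the ring that only change their order? There the calculation finds a C9-C7 bond order of 1.23 and a C9-C3 bond order of 1.12. On the position of the saddle point between the two sides: the two forming and breaking bonds have made 48% of their change in bond order on average, and the transition state is central.

Does the migrating carbon carry charge at the saddle point? The calculation puts C5 with a charge of 0.19 e at the transition state, next to C7 with a charge of -0.04 e and C3 with a charge of 0.05 e.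

Now the question that was set: how high is the barrier? The forecaster reasoned that the hydroxyl group could feed electron density into C3 as its bond to C5 loosens. It thought that the formyl group should be a willing migrating group through its own carbonyl pi system. It argued that bonding at C7 would relieve the cumulated double bonds. Against these helps the forecaster judged a four-membered cyclic arrangement to be geometrically unfavourable, and it expected that cost to keep the step out of reach at room temperature. For this step the calculation gives a 49.6 kcal/mol barrier in electronic energy at B3LYP-D3/TZVP in the gas phase (above the reactant as the data set optimised it on its own). On the height of the barrier: the blind forecast of 34.0 kcal/mol for the barrier in electronic energy at B3LYP-D3/TZVP in the gas phase (above the reactant as the data set optimised it on its own) lies 15.6 kcal/mol under the calculated value.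

What remains is the energy difference between the two sides. The drawn product has an aldehyde group and an enol unit joined through two carbon-carbon double bonds on adjacent carbons, where the reactant has an allene. The calculation gives a reaction energy of -18.9 kcal/mol in electronic energy at B3LYP-D3/TZVP in the gas phase (between the molecules of the two sides, each as the data set optimised it on its own). And the way back? For the reverse reaction it gives a 68.5 kcal/mol reverse barrier in electronic energy at B3LYP-D3/TZVP in the gas phase (above the product as the data set optimised it on its own).

Answer: a barrier of 49.6 kcal/mol in electronic energy at B3LYP-D3/TZVP in the gas phase (above the reactant as the data set optimised it on its own); a reaction energy of -18.9 kcal/mol in electronic energy at B3LYP-D3/TZVP in the gas phase (between the molecules of the two sides, each as the data set optimised it on its own).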